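Let us begin with what the forecaster had in front of it: the structures, the bonds that change, the level, the medium and the question asked, and no number of the calculation at all. So we put the same things on the board and read them slowly.

The step as drawn is `Fc1ccccc1[C:8]#[N+:1][S-:3].c1coc([C:7]#[CH:9])n1>>Fc1ccccc1-[c:8]1[n:1][s:3][c:7](-c2ncco2)[cH:9]1`. The step drawn here, read from left to right, is a 1,3-dipolar cycloaddition of a nitrile sulfide to an alkyne. Partner A is `Fc1ccccc1[C:8]#[N+:1][S-:3]`, which bears N1, S3 and C8, and partner B is `[CH:9]#[C:7]c1ncco1`, which bears C7 and C9.

We read the drawing from the left. In partner A, C8 carries the fluorinated benzene ring and is joined to N1 by a triple bond, and N1 is joined to S3, with the formal positive charge on N1 and the formal negative charge on S3. In partner B, C7 carries the oxazole ring and is joined by a triple bond to C9, which bears the terminal hydrogen. The new bonds are C8-C9 and S3-C7. The product holds a five-membered ring of three carbons, one nitrogen and one sulfur, with an aryl group at each of two ring carbons.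

Now we follow the forecaster, who had only this much. The forecaster reasoned that a nitrile sulfide is a fragile dipole of high energy. It concluded that the step should be strongly exothermic and that the barrier should be low. The forecaster judged that such a step should pass through an early transition state, with both forming bonds still long. It expected the carbon-carbon contact to be the shorter one and the sulfur-carbon contact to be clearly longer, because sulfur bonds are longer.

With that on the board, we turn to the calculation, and we take the geometry of the saddle point before any energy. The saddle point carries a single imaginary frequency of 297i cm-1. The path has a single stage.

We look at the carbon-carbon contact, where the optimised structure has C8-C9 measuring 2.42 Å at the transition state. The forecast of 2.20 Å for C8-C9 is 0.22 Å shorter than the calculated value.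

Across the ring, on the sulfur side, we find S3-C7 measuring 2.65 Å. The forecast of 2.55 Å for S3-C7 is 0.10 Å shorter than the calculated value and counts as a hit.

For scale, we go to the far end of the path, which shows C8-C9 measuring 1.44 Å at the product end of the path and S3-C7 measuring 1.74 Å.

How is the motion through the saddle point shared out? Of the stretching of the two forming bonds in the imaginary mode, C8-C9 makes up 69%.

How far have the bonds come? By bond order is meant the Wiberg bond order in the IAO basis, by charge the IAO charge, at B3LYP-D3(BJ)/def2-SVP. On that scale the saddle point has C8-C9 with a bond order of 0.21 at the transition state and S3-C7 with a bond order of 0.20. The triple bonds of the two partners appear there as well, and we note C8-N1 with a bond order of 2.13 and C9-C7 with a bond order of 2.56. C8-C9 stands at 16% of its change in bond order, and S3-C7 stands at 17% of its change in bond order. At the transition state, S3-C7 and C8-C9 are about equally far along. On average the two forming bonds stand at 17% of their change in bond order at the transition state. The blind forecast that the transition state would be early holds: this is an early transition state.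

What about the charge? S3 carries -0.10 e on S3 at the reactant end of the path and then 0.12 e on S3 at the transition state. Counted over whole molecules, partner A has given up 0.09 e of charge at the transition state, and partner B has taken up 0.09 e of charge at the transition state.

That leaves the energy, so we write the convention on the board: barriers are counted from the separated molecules; unless something else is named they are given in enthalpy, in the gas phase, at ωB97M-V/def2-TZVP//B3LYP-D3(BJ)/def2-SVP. Partner A calls for 12.0 kcal/mol of electronic energy to distort partner A into its transition-state shape at B3LYP-D3(BJ)/def2-SVP in the gas phase. Partner B calls for 6.5 kcal/mol of electronic energy to distort partner B into its transition-state shape at B3LYP-D3(BJ)/def2-SVP in the gas phase. Once distorted, the two meet with an electronic interaction energy of -14.0 kcal/mol between the two distorted partners at the transition state at B3LYP-D3(BJ)/def2-SVP in the gas phase.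

For the whole step, the calculation arrives at a -88.7 kcal/mol reaction energy in enthalpy between the separate, relaxed molecules of the two sides at ωB97M-V/def2-TZVP//B3LYP-D3(BJ)/def2-SVP in the gas phase.

Then the climb, and we take the electronic figure from the geometry level, a 4.6 kcal/mol barrier in electronic energy above the separated molecules at B3LYP-D3(BJ)/def2-SVP in the gas phase. The figure we carry away from this step is a 9.5 kcal/mol barrier in enthalpy above the separated molecules at ωB97M-V/def2-TZVP//B3LYP-D3(BJ)/def2-SVP in the gas phase. The blind forecast of 13.5 kcal/mol for the barrier in enthalpy above the separated molecules at ωB97M-V/def2-TZVP//B3LYP-D3(BJ)/def2-SVP in the gas phase lies 4.0 kcal/mol over the calculated value.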